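A: On seeing `C[C:3](=[O:8])/[CH:6]=[CH:1]\[O:4][SiH2:9]c1c(F)c(F)c(F)c(F)c1F>>C/[C:3]([O:8][SiH2:9]c1c(F)c(F)c(F)c(F)c1F)=[CH:6]/[CH:1]=[O:4]`, the forecaster pictured silicon bridging O4 and O8 at once. The step drawn here, read from left to right, is a 1,5-shift of a silyl group between the two oxygens of a silyl enol ether of a 1,3-dicarbonyl compound.

B: What does the drawing demand?

A: O4-Si9 breaks and O8-Si9 forms. C3-C6 rises to a double bond and C1-O4 rises to a double bond. O8-C3 drops to a single bond and C6-C1 drops to a single bond. The pentafluorophenyl group stays on silicon throughout.

B: What did the forecaster make of the bridge?

A: It reasoned that silicon would expand its coordination readily and that the two oxygens would behave alike. The two silicon-oxygen bonds should then be fairly symmetric at the transition state, each partly made or partly broken.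

B: Exactly symmetric?

A: The forecaster mistook the carbonyl oxygen O8 for the weaker nucleophile, though it is the more nucleophilic of the reactant's two oxygens, and reasoned from this that O4-Si9 should end up a little longer than O8-Si9.

B: And the place of the transition state along the path?

A: Reactant and product should lie close in energy, so the forecaster expected a central transition state.

B: The barrier?

A: The forecaster argued that the pentafluorophenyl group would make silicon more electrophilic and would bring the barrier down.

B: Now the calculation. What stands at the top of the path?

A: The optimised structure has a single imaginary frequency of 160i cm-1. O8-Si9 makes up 48% of the stretching of the two forming and breaking bonds in the imaginary mode, and O4-Si9 makes up 52% of the stretching of the two forming and breaking bonds in the imaginary mode.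

B: Take the bond that breaks.

A: The path opens with O4-Si9 at 1.71 Å at the reactant end of the path and reaches O4-Si9 at 1.89 Å at the transition state. The forecast of 1.98 Å for O4-Si9 came out 0.09 Å too long, which counts as a hit.

B: And the bond that forms?

A: At its other end the path has O8-Si9 at 1.71 Å at the product end of the path, and the transition state has O8-Si9 at 1.88 Å at the transition state. The forecast of 1.95 Å for O8-Si9 came out 0.07 Å too long, which counts as a hit. O8-Si9 at the transition state, 1.88 Å, and O4-Si9, 1.89 Å, are about the same.

B: How far have the bonds come at that point?

A: To read that, bond orders are Wiberg bond orders in the IAO basis and charges are IAO charges, at B3LYP-D3(BJ)/def2-SVP. Around silicon the transition state has a bond order of 0.49 for O8-Si9 at the transition state and a bond order of 0.48 for O4-Si9. The carbon chain has a bond order of 1.34 for C3-C6 and a bond order of 1.40 for C6-C1. The two carbon-oxygen bonds have a bond order of 1.41 for C1-O4 and a bond order of 1.38 for O8-C3.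

B: And the charges on the three atoms that carry the shift?

A: Silicon carries 1.01 e on Si9 at the reactant end of the path and then 0.99 e on Si9 at the transition state. O4 carries -0.52 e on O4 at the reactant end of the path and then -0.45 e on O4 at the transition state. O8 carries -0.44 e on O8 at the reactant end of the path and then -0.47 e on O8 at the transition state.

B: So where on the path does the saddle stand?

A: O8-Si9 stands at 62% of its change in bond order, and O4-Si9 stands at 41% of its change in bond order. On average the two forming and breaking bonds stand at 52% of their change in bond order. The blind forecast that the transition state would be central holds: the transition state is central.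

B: That leaves the energies.

A: For those, energies are given in enthalpy at ωB97M-V/def2-TZVP//B3LYP-D3(BJ)/def2-SVP in the gas phase, unless something else is named, and a barrier is counted from the minimum at the reactant end of the path. The step has a 1.0 kcal/mol reaction energy in enthalpy between the minima at the two ends of the path at ωB97M-V/def2-TZVP//B3LYP-D3(BJ)/def2-SVP in the gas phase.

B: What does a continuum medium do to the climb?

A: Going from the gas phase to the SMD (solvation model based on density) continuum model of acetonitrile at B3LYP-D3(BJ)/def2-SVP, in electronic energy, lowers the barrier, counted from the reactant at its lowest located minimum, by 1.9 kcal/mol. In the other medium, going from the gas phase to the SMD (solvation model based on density) continuum model of toluene at B3LYP-D3(BJ)/def2-SVP, in electronic energy, moves the barrier, counted from the reactant at its lowest located minimum, by 0.8 kcal/mol, which counts as about the same.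

B: And the barrier itself, across the levels?

A: On the geometries optimised at B3LYP-D3(BJ)/def2-SVP, the saddle point's and those of the minima on both sides, the barrier in enthalpy above the minimum at the reactant end of the path in the gas phase comes to 3.5 kcal/mol at B3LYP-D3(BJ)/def2-SVP, 2.7 kcal/mol at M06-2X/6-31G(d), 3.8 kcal/mol at M06-2X/def2-TZVP, 4.2 kcal/mol at ωB97X-D/def2-TZVP and 3.3 kcal/mol at ωB97M-V/def2-TZVP. The blind forecast of 21.0 kcal/mol for the barrier in enthalpy above the minimum at the reactant end of the path at ωB97M-V/def2-TZVP//B3LYP-D3(BJ)/def2-SVP in the gas phase came out 17.7 kcal/mol too high.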